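`CC(=O)c1ccc(-[c:5]2[n:9][s:2][c:7](=O)[o:1]2)cc1`

When this ring loses carbon dioxide, what does "the barrier" mean, and how high is it?

Start with the drawing. The five-membered ring runs C5, N9, S2, C7, O1 and back to C5. C5 carries an aryl ring with an acetyl group in the para position. C7 sits between S2 and O1 and carries the exocyclic oxygen. The reaction as drawn is `CC(=O)c1ccc(-[c:5]2[n:9][s:2][c:7](=O)[o:1]2)cc1>>CC(=O)c1ccc([C:5]#[N+:9][S-:2])cc1.O=[C:7]=[O:1]`. The step drawn here, read from left to right, is a loss of carbon dioxide from a 1,3,4-oxathiazol-2-one to a nitrile sulfide.

Two bonds break, C5-O1 and S2-C7. In the product, C5-N9 is drawn as a triple bond, and C7-O1 is drawn as a double bond of carbon dioxide.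

From these structures one would expect both departing bonds to be reasonably strong and to have to stretch together. The forecaster reasoned that both fragments would be only partly formed at the transition structure. It reasoned that the acetyl group should help very slightly, since the negative charge would sit on sulfur. For the overall energy, the forecaster expected the release of carbon dioxide to be a strong pull. It reasoned that the cost of the unstable nitrile sulfide and of the lost ring delocalisation would largely offset that gain, and that the separated products would lie uphill of the reactant.

Now for numbers, with one convention to fix: energies are given in electronic energy at ωB97M-V/def2-TZVP//B3LYP-D3(BJ)/def2-SVP in the gas phase, unless something else is named, and a barrier is counted from the reactant at its lowest located minimum. For this step the calculation finds a barrier of 42.1 kcal/mol in electronic energy above the reactant at its lowest located minimum at ωB97M-V/def2-TZVP//B3LYP-D3(BJ)/def2-SVP in the gas phase. On the height of the climb, the blind forecast of 33.0 kcal/mol for the barrier in electronic energy above the reactant at its lowest located minimum at ωB97M-V/def2-TZVP//B3LYP-D3(BJ)/def2-SVP in the gas phase lies 9.1 kcal/mol under the calculated value.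

Where does the count begin? The reactant here is one molecule, and the path has a minimum at its reactant end. The step shows a barrier of 42.1 kcal/mol in electronic energy above the minimum at the reactant end of the path at ωB97M-V/def2-TZVP//B3LYP-D3(BJ)/def2-SVP in the gas phase.

Next, hold the geometries fixed and change the method. On the geometries optimised at B3LYP-D3(BJ)/def2-SVP, the saddle point's and those of the minima on both sides, the barrier in electronic energy above the reactant at its lowest located minimum in the gas phase comes to 34.1 kcal/mol at B3LYP-D3(BJ)/def2-SVP, 34.8 kcal/mol at B3LYP/6-31G(d), 41.8 kcal/mol at M06-2X/6-31G(d), 41.0 kcal/mol at M06-2X/def2-TZVP and 42.1 kcal/mol at ωB97M-V/def2-TZVP. Each of the other levels can then be set against the one that produced the geometries. The first comparison is this: going from B3LYP-D3(BJ)/def2-SVP to B3LYP/6-31G(d)//B3LYP-D3(BJ)/def2-SVP, in electronic energy in the gas phase, moves the barrier, counted from the reactant at its lowest located minimum, by 0.7 kcal/mol, which counts as about the same. With a change of functional, going from B3LYP-D3(BJ)/def2-SVP to M06-2X/6-31G(d)//B3LYP-D3(BJ)/def2-SVP, in electronic energy in the gas phase, raises the barrier, counted from the reactant at its lowest located minimum, by 7.7 kcal/mol. The third comparison keeps that functional and changes the basis set: going from B3LYP-D3(BJ)/def2-SVP to M06-2X/def2-TZVP//B3LYP-D3(BJ)/def2-SVP, in electronic energy in the gas phase, raises the barrier, counted from the reactant at its lowest located minimum, by 6.9 kcal/mol.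

Last comes the medium, with two continuum descriptions for each of two solvents. Going from the gas phase to a conductor-like polarizable continuum model of toluene at B3LYP-D3(BJ)/def2-SVP, in electronic energy, moves the barrier, counted from the reactant at its lowest located minimum, by 0.4 kcal/mol, which counts as about the same. Then comes the second description of that solvent: going from the gas phase to the SMD (solvation model based on density) continuum model of toluene at B3LYP-D3(BJ)/def2-SVP, in electronic energy, moves the barrier, counted from the reactant at its lowest located minimum, by 0.8 kcal/mol, which counts as about the same. The polar partner of the pair comes next: going from the gas phase to a conductor-like polarizable continuum model of acetonitrile at B3LYP-D3(BJ)/def2-SVP, in electronic energy, moves the barrier, counted from the reactant at its lowest located minimum, by 0.8 kcal/mol, which counts as about the same. Its other description completes the set: going from the gas phase to the SMD (solvation model based on density) continuum model of acetonitrile at B3LYP-D3(BJ)/def2-SVP, in electronic energy, lowers the barrier, counted from the reactant at its lowest located minimum, by 1.3 kcal/mol.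

That leaves the place where the step leads. As for the energy of the two sides, the blind forecast of 8.0 kcal/mol for the reaction energy in electronic energy between the separate, relaxed molecules of the two sides at ωB97M-V/def2-TZVP//B3LYP-D3(BJ)/def2-SVP in the gas phase lies 14.2 kcal/mol under the calculated value. The step has a reaction energy of 22.2 kcal/mol in electronic energy between the separate, relaxed molecules of the two sides at ωB97M-V/def2-TZVP//B3LYP-D3(BJ)/def2-SVP in the gas phase. The path has a reaction energy of 17.7 kcal/mol in electronic energy between the minima at the two ends of the path at ωB97M-V/def2-TZVP//B3LYP-D3(BJ)/def2-SVP in the gas phase. It also has a reaction energy of 8.3 kcal/mol in electronic energy between the minima at the two ends of the path at B3LYP-D3(BJ)/def2-SVP in the gas phase.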